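`Fc1ccc(C[S@H+:9][SiH2-:3])cc1>>Fc1ccc(C[S:9][SiH3:3])cc1`

`Clc1cccc(C[S@@H+:9][SiH2-:3])c1>>Clc1cccc(C[S:9][SiH3:3])c1`

Each of the two reactions drawn here, read from left to right, is a shift of a hydrogen from sulfur to silicon in the Lewis adduct of a silylene with a single thiol molecule, the second half of the insertion into the S-H bond, computed in the gas phase.

The 4-fluorophenyl member and the 3-chlorophenyl member share one reacting core: a methylene carbon joined to a benzene ring on one side and to S9 on the other. In each reactant, S9 carries three substituents, namely that methylene carbon, H9 and Si3, and is drawn with a formal positive charge. Si3 carries two hydrogens besides its bond to S9 and is drawn with a formal negative charge. In both reactions, Si3-H9 forms and S9-H9 breaks. The two hydrogens already on Si3 stay in place, and the methylene carbon stays on S9. The members differ in the ring substituent alone. The 4-fluorophenyl member has a fluorine atom on the ring carbon para to the methylene carbon; the 3-chlorophenyl member has a chlorine atom on a ring carbon meta to it. Neither halogen stands on a reacting atom or on an atom next to one: each is further off, with the methylene carbon and ring carbons between it and S9. Each product is a neutral sulfide with no formal charges: S9 is bonded to the methylene carbon and Si3, and Si3 bears three hydrogens, the former H9 among them.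

Two barriers that lie 1.0 kcal/mol or less apart count as too close to call; no structure is optimised anew for either level: the geometries are those of B3LYP-D3(BJ)/def2-SVP; the zero of both barriers is the reactant at its lowest located minimum; the numbers compared are electronic energies in the gas phase.

For the 4-fluorophenyl member the barrier at B3LYP/def2-SVP is 15.1 kcal/mol, for the 3-chlorophenyl member it is 16.8 kcal/mol; the 4-fluorophenyl member's is the lower by 1.7 kcal/mol.

At B3LYP-D3(BJ)/def2-SVP the barrier is 15.9 kcal/mol for the 4-fluorophenyl member and 15.4 kcal/mol for the 3-chlorophenyl member; with 0.5 kcal/mol between the two, the barriers are too close to call.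

From B3LYP/def2-SVP to B3LYP-D3(BJ)/def2-SVP the 4-fluorophenyl member's barrier moves by +0.8 kcal/mol and the 3-chlorophenyl member's by -1.4 kcal/mol; the gap between the two, counted as the 3-chlorophenyl member's barrier less the 4-fluorophenyl member's, changes from +1.7 kcal/mol to -0.5 kcal/mol, by 2.2 kcal/mol.

For the 157 pairs counted in this class, which 136 reactions make up, 0.8 kcal/mol is the median size of a barrier's move and 0.8 kcal/mol that of a gap's; eight of ten gaps move by 2.2 kcal/mol or less; taken over the 72 pairs whose gap is called at B3LYP/def2-SVP: the same order at B3LYP-D3(BJ)/def2-SVP in 31, the other order in 7, too close to call in 34; the class's count takes in this pair too.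

When a further pair of the class is taken up, take the gap at B3LYP/def2-SVP as the estimate of the gap at B3LYP-D3(BJ)/def2-SVP, usually to within 2.2 kcal/mol; a barrier's own median move, 0.8 kcal/mol, does not exceed a gap's 0.8 kcal/mol; how true either level is lies outside these numbers.

Worked on this pair: a move of 2.2 kcal/mol, within the allowance of 2.2 kcal/mol; the pair's order, called at B3LYP/def2-SVP, comes too close to call at B3LYP-D3(BJ)/def2-SVP.

How often such an estimate holds was counted on some computed cases of the class; for further cases it may hold less often.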